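Student: If a paper quotes a barrier for this fragmentation, how much does the number depend on the level that is named with it?

Tutor: Let us look at the molecule before any number. The reactant is `C[C@H:5]([C:3]#N)[C@H:4](N)[CH:7]=O`. C5 carries a methyl group and the cyano carbon C3. Its neighbour C4 carries an amino group and the aldehyde carbon C7. The two carbons of the central bond thus each hold one carbon substituent that ends in a multiple bond to a heteroatom.

Now read the products, `C/[CH:5]=[CH:4]/N` and `N#[C:3][CH:7]=O`. In the second of them the cyano carbon is attached directly to the aldehyde carbon, so C7-C3 forms. For that to happen, C4-C7 breaks and C5-C3 breaks. What remains of the backbone keeps the methyl and amino groups, and C4-C5 rises to a double bond. The whole step is `C[C@H:5]([C:3]#N)[C@H:4](N)[CH:7]=O>>C/[CH:5]=[CH:4]/N.N#[C:3][CH:7]=O`. At the saddle point the reacting atoms C3, C5, C4 and C7 form a ring of four atoms.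

The saddle point and the minima on both sides of it were optimised at B3LYP-D3(BJ)/def2-SVP. Every other level named below is a single point on those geometries. Two questions are open. What does going to each other level do to the barrier? And how high is the barrier at each?

One convention comes ahead of the energies: barriers are counted from the minimum at the reactant end of the path; unless something else is named they are given in electronic energy, in the gas phase, at B3LYP-D3(BJ)/def2-SVP.

Take the shifts to begin with, and start with the level whose name stands nearest to the geometry's own. Going from B3LYP-D3(BJ)/def2-SVP to B3LYP/def2-SVP//B3LYP-D3(BJ)/def2-SVP, in electronic energy in the gas phase, moves the barrier, counted from the minimum at the reactant end of the path, by 0.1 kcal/mol, which counts as about the same. Next comes the level with another functional and another basis set. Going from B3LYP-D3(BJ)/def2-SVP to ωB97M-V/def2-TZVP//B3LYP-D3(BJ)/def2-SVP, in electronic energy in the gas phase, raises the barrier, counted from the minimum at the reactant end of the path, by 4.2 kcal/mol.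

Now the barriers themselves, in the same order of levels. At the geometry's own level the calculation finds a 75.8 kcal/mol barrier in electronic energy above the minimum at the reactant end of the path at B3LYP-D3(BJ)/def2-SVP in the gas phase. The single points at the next level yield a 75.9 kcal/mol barrier in electronic energy above the minimum at the reactant end of the path at B3LYP/def2-SVP//B3LYP-D3(BJ)/def2-SVP in the gas phase. The remaining level comes out with an 80.0 kcal/mol barrier in electronic energy above the minimum at the reactant end of the path at ωB97M-V/def2-TZVP//B3LYP-D3(BJ)/def2-SVP in the gas phase.

The reaction energies take the same order. The fragmentation has a reaction energy of 19.8 kcal/mol in electronic energy between the minima at the two ends of the path at B3LYP-D3(BJ)/def2-SVP in the gas phase. Then comes a reaction energy of 19.2 kcal/mol in electronic energy between the minima at the two ends of the path at B3LYP/def2-SVP//B3LYP-D3(BJ)/def2-SVP in the gas phase. The list closes with a reaction energy of 25.6 kcal/mol in electronic energy between the minima at the two ends of the path at ωB97M-V/def2-TZVP//B3LYP-D3(BJ)/def2-SVP in the gas phase.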